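The bonds that have to be broken in `FC(F)(F)[C:4]1=[C:3](C(F)(F)F)[C@:8]2(c3ccccc3Cl)O[C@H:6]1[CH:9]=[CH:1]2>>FC(F)(F)[c:4]1[c:3](C(F)(F)F)[c:8](-c2ccccc2Cl)o[cH:6]1.[CH:1]#[CH:9]` are C8-C1 and C6-C9. None has to be made between atoms that stand apart in the reactant: all that is made is made on bonds already drawn. One molecule goes in, two come out.

What is this reactant? It is a bicycle. A six-membered carbocycle runs C8, C3, C4, C6, C9, C1 and back to C8, and a bridging oxygen spans C6 and C8. C3 and C4 share a double bond and each bears a trifluoromethyl group. C9 and C1 share the other double bond and each bears a hydrogen. C8 carries the ortho-chlorophenyl group, and C6 a hydrogen.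

Which atoms leave? C9 and C1 are tied to the rest of the bicycle through C6-C9 and C8-C1 alone. With those two bonds broken, the pair is free as acetylene, `[CH:1]#[CH:9]`, and C9-C1, a double bond in the reactant, stands as a triple bond in that product.

What stays behind? The bridging oxygen, C8, C3, C4 and C6 make up a five-membered ring that is already closed in the reactant. In `FC(F)(F)[c:4]1[cH:6]o[c:8](-c2ccccc2Cl)[c:3]1C(F)(F)F` this ring is a furan. C8-C3 rises to a double bond, C4-C6 rises to a double bond, and C3-C4 drops to a single bond. The oxygen keeps its bonds to C8 and C6. C8 keeps the ortho-chlorophenyl group, C3 and C4 keep their trifluoromethyl groups, and C6 keeps its hydrogen, so no atom or group changes its place on the ring.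

How high is the saddle point between the bicycle and these two products?

Each number in a solvent rests on single points at the gas-phase geometries, in electronic energy at B3LYP-D3(BJ)/def2-SVP, and is set against the gas phase; the barrier is counted from the minimum at the reactant end of the path; up to 0.5 kcal/mol counts as about the same. The calculation arrives at a barrier of 32.7 kcal/mol in the gas phase. In acetonitrile the conductor-like model leaves the barrier unchanged to the tenth of a kcal/mol and SMD raises it by 0.6 kcal/mol: the first counts as about the same as in the gas phase. In toluene the conductor-like model leaves the barrier unchanged to the tenth of a kcal/mol and SMD raises it by 0.7 kcal/mol: the first counts as about the same as in the gas phase. Acetonitrile and toluene leave the barrier about where the other does, 0.0 kcal/mol apart, both in the conductor-like model.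

The charges are IAO charges. The labelled atoms are C1, C3, C4, C6, C8 and C9, the carbons of the six-membered ring of the reactant as drawn: C8-C1 and C6-C9 break at them, C8-C3 and C4-C6 rise to double bonds, C3-C4 drops to a single bond and C9-C1 becomes a triple bond. At the transition state the labelled atoms bear 0.15 e more charge, signs aside, than at the reactant end of the path. Take 100 steps computed alike whose labelled atoms bear over 0.10 e more charge, signs aside, at the transition state: acetonitrile in the conductor-like model lowers the barrier in 62 of them, leaves it about the same in 21 and raises it in 17; this step is among the 21 with about the same barrier; in SMD acetonitrile raises this step's barrier.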